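`c1cc(/[C:8](=[CH:3]\COC[CH:2]=[CH2:6])[CH:7]=[CH2:1])ccn1`

Two new bonds have to form, C3-C2 and C1-C6, in the step `c1cc(/[C:8](=[CH:3]\COC[CH:2]=[CH2:6])[CH:7]=[CH2:1])ccn1>>c1cc([C:8]2=[CH:7][CH2:1][CH2:6][C@H:2]3COC[C@@H:3]32)ccn1`. In the reactant, C1, C7, C8 and C3 make up a chain of two conjugated double bonds, with a pyridine ring on C8. C2 and C6 carry a third double bond, and C2 and C3 are already linked through a chain of two methylene groups and an oxygen atom. C3-C8, C7-C1 and C2-C6 each drop to a single bond, and C8-C7 rises to a double bond. The drawn product holds a six-membered carbon ring, made of C8, C7, C1, C6, C2 and C3, and a five-membered ring with the oxygen atom in it. The two rings share C3-C2. As drawn, from left to right, this step is an intramolecular Diels-Alder reaction.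

Where do the structures come from? The saddle point and the minima on both sides were optimised at B3LYP-D3(BJ)/def2-SVP in the gas phase, and the saddle point has the trans shape. Every other level named here is a single point on those geometries.

How high is the barrier on these structures, and how much energy does the whole step release? Energies are given in electronic energy at B3LYP-D3(BJ)/def2-SVP in the gas phase, unless something else is named, and a barrier is counted from the reactant at its lowest located minimum. For the climb, the calculation gives a barrier of 21.1 kcal/mol in electronic energy above the reactant at its lowest located minimum at B3LYP-D3(BJ)/def2-SVP in the gas phase. The step as a whole comes with a reaction energy of -36.1 kcal/mol in electronic energy between the separate, relaxed molecules of the two sides at B3LYP-D3(BJ)/def2-SVP in the gas phase.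

What does PBE0-D3(BJ)/def2-SVP give for the same two quantities? The single point on these structures yields a barrier of 18.3 kcal/mol in electronic energy above the reactant at its lowest located minimum at PBE0-D3(BJ)/def2-SVP//B3LYP-D3(BJ)/def2-SVP in the gas phase. For the two ends of the step, it yields a reaction energy of -47.3 kcal/mol in electronic energy between the separate, relaxed molecules of the two sides at PBE0-D3(BJ)/def2-SVP//B3LYP-D3(BJ)/def2-SVP in the gas phase. Set against B3LYP-D3(BJ)/def2-SVP, PBE0-D3(BJ)/def2-SVP//B3LYP-D3(BJ)/def2-SVP lowers the barrier, counted from the reactant at its lowest located minimum, by 2.8 kcal/mol, both in electronic energy in the gas phase.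

What comes out with M06-2X/6-31G(d)? Here the saddle point stands at a barrier of 22.9 kcal/mol in electronic energy above the reactant at its lowest located minimum at M06-2X/6-31G(d)//B3LYP-D3(BJ)/def2-SVP in the gas phase. The product side comes with a reaction energy of -41.7 kcal/mol in electronic energy between the separate, relaxed molecules of the two sides at M06-2X/6-31G(d)//B3LYP-D3(BJ)/def2-SVP in the gas phase. Set against B3LYP-D3(BJ)/def2-SVP, M06-2X/6-31G(d)//B3LYP-D3(BJ)/def2-SVP raises the barrier, counted from the reactant at its lowest located minimum, by 1.8 kcal/mol, both in electronic energy in the gas phase.

And with M06-2X/def2-TZVP, which swaps the basis set? This single point places the saddle point at a barrier of 24.9 kcal/mol in electronic energy above the reactant at its lowest located minimum at M06-2X/def2-TZVP//B3LYP-D3(BJ)/def2-SVP in the gas phase. The product side comes with a reaction energy of -36.4 kcal/mol in electronic energy between the separate, relaxed molecules of the two sides at M06-2X/def2-TZVP//B3LYP-D3(BJ)/def2-SVP in the gas phase. Set against B3LYP-D3(BJ)/def2-SVP, M06-2X/def2-TZVP//B3LYP-D3(BJ)/def2-SVP raises the barrier, counted from the reactant at its lowest located minimum, by 3.8 kcal/mol, both in electronic energy in the gas phase.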